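What has to change in `Clc1ccccc1[C:7]1=[CH:8][CH2:6]O[CH2:4]1>>Clc1ccccc1-[c:7]1[cH:8][cH:6]o[cH:4]1.[H][H]`, and how far along its path does the saddle point of this step lie?

Start with the bonds that have to be made and broken: H6-H4 forms, H6-C6 breaks and C4-H4 breaks. The step drawn here, read from left to right, is a loss of dihydrogen from a five-membered ring (a 1,4-elimination across the ring).

Now take the structures slowly, one atom at a time. The reactant, `Clc1ccccc1[C:7]1=[CH:8][CH2:6]O[CH2:4]1`, is a dihydrofuran carrying an aryl group, and its ring holds four carbons and one oxygen. Going round that ring from the oxygen, you meet C4, C7, C8 and C6, and C6 is bonded to the oxygen again. C4 and C6 are the two methylene carbons, and each of them has the ring oxygen as a neighbour. C4 bears H4 and a second hydrogen, and C6 bears H6 and a second hydrogen. So the two hydrogens that leave start out on different carbons, one on each side of the oxygen, and they depart as one molecule.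

The other ring atoms carry the rest of the substitution. C7 bears the aryl group, a benzene ring with a chlorine on the carbon next to the point of attachment. C8 bears one hydrogen, and it still has that hydrogen in the product. The aryl group therefore stands directly beside C4, while the neighbour of C6 carries hydrogen alone.

Next, follow the ring bonds. The drawn double bond of the reactant is C8-C7, and it drops to a single bond. C6-C8 rises to a double bond. C7-C4 rises to a double bond. The products are the furan `Clc1ccccc1-[c:7]1[cH:8][cH:6]o[cH:4]1`, with the same chlorine-bearing aryl group on C7, and dihydrogen, `[H][H]`. C4 and C6 each keep their second hydrogen and stay bonded to the ring oxygen.

All of these changes belong to the same step, and its path runs from one saddle point to the reactant at one end and to the furan and dihydrogen at the other.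

Energies are electronic, at B3LYP-D3(BJ)/def2-SVP in the gas phase, counted from the minimum at the reactant end of the path; how far a bond has come means the share made of its change in Wiberg bond order between the path's two ends. The barrier comes to 49.9 kcal/mol, the reaction energy to +10.7 kcal/mol. At the saddle point H6-H4 measures 1.05 Å (bond order 0.42), H6-C6 measures 1.52 Å (bond order 0.45) and C4-H4 measures 1.49 Å (bond order 0.47). 48%: so far, on the mean, the three forming and breaking bonds have come at the saddle point; over 128 steps of the class, computed alike, the median is 47%, and the middle eight tenths run from 45% to 55%: this step lies inside that span. Up to a reaction energy of +10.1 kcal/mol, their median, these steps make up the less uphill half, with saddle points at a median of 45%; the other half at 48%: in this class the bonds have come less far at the saddle points of the less uphill steps; this step is of the more uphill half. Three classes computed alike, in the order of their median reaction energies, each with that median and with the median of how far the bonds have come at its saddle points: a 1,3-dipolar cycloaddition of an azimine to an alkyne, 158 steps: -51.5 kcal/mol, 30%; a hetero-Diels-Alder reaction of a heterodiene with an alkene, 165 steps: -29.0 kcal/mol, 35%; this step's class, 128 steps: +10.1 kcal/mol, 47%. Eight of ten or more of the steps of this step's class keep within 8 points of its median; allow for as much on a next step of the class; less far the less uphill that next step is.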